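Two bonds have to be made in `Fc1ccc([C:7]#[N+:6][S-:8])cc1.C[C:4]#[C:3]Br>>C[c:4]1[s:8][n:6][c:7](-c2ccc(F)cc2)[c:3]1Br`: C7-C3 and S8-C4. The drawing shows no bond that breaks. As drawn, from left to right, this step is a 1,3-dipolar cycloaddition of a nitrile sulfide to an alkyne. A class name proves nothing by itself, so go through the atoms one at a time.

In `Fc1ccc([C:7]#[N+:6][S-:8])cc1`, C7 carries the fluorophenyl ring and is joined by a triple bond to N6, which carries S8 at the end of the chain. In `C[C:4]#[C:3]Br`, C3 bears the bromine, C4 bears the methyl group, and the two are joined by a triple bond. Now check the right-hand side of the arrow, atom by atom. In `C[c:4]1[s:8][n:6][c:7](-c2ccc(F)cc2)[c:3]1Br`, S8 is bonded to N6 and to C4, and C7 is bonded to N6 and to C3. The bromine has stayed on C3, the methyl group on C4, and the fluorophenyl ring on C7. Count the atoms of the new ring as drawn and there are five: one sulfur, one nitrogen, three carbons. C7-N6 and C3-C4, each drawn triple on the left, both lie in that ring on the right. The carbon-fluorine bond is untouched in the drawing, and so is the carbon-bromine bond.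

All of this is bookkeeping, and a drawing holds no distance and no height. Numbers must come from the calculation, and a sceptic wants their terms stated. For the energies, what follows is electronic energy at B3LYP-D3(BJ)/def2-SVP in the gas phase wherever nothing else is named, with each barrier counted from the complex of the two partners. For the bonds, bond orders are Wiberg bond orders in the IAO basis and charges are IAO charges.

Where does the transition state lie? The transition state lies at 22% of the stretch of the path in which the bonds change, and judged by how far the bond changes have come, the transition state is early. How far apart do C7 and C3, and S8 and C4, stand at that point? At 22% of the stretch of the path in which the bonds change the electronic energy at B3LYP-D3(BJ)/def2-SVP in the gas phase is 17.0 kcal/mol above the complex of the two partners, with C7-C3 at 2.37 Å (bond order 0.20), S8-C4 at 2.72 Å (0.22). How high is the barrier? The calculation gives a barrier of 17.0 kcal/mol in electronic energy above the complex of the two partners at B3LYP-D3(BJ)/def2-SVP in the gas phase, and beside it stands a barrier of 18.9 kcal/mol in electronic energy above the complex of the two partners at ωB97M-V/def2-TZVP//B3LYP-D3(BJ)/def2-SVP in the gas phase. The path has a single stage.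

Which lengths do C7-C3 and S8-C4 reach at the last point worth checking? At 98% of the stretch of the path in which the bonds change the electronic energy at B3LYP-D3(BJ)/def2-SVP in the gas phase is 57.0 kcal/mol below the complex of the two partners, with C7-C3 at 1.48 Å (bond order 1.16), S8-C4 at 1.88 Å (1.08). Careful: at 98% of that stretch the path is not yet at its end: the energy there lies 16.7 kcal/mol above the minimum at the product end of the path. The ledger closes on a reaction energy of -73.7 kcal/mol in electronic energy between the minima at the two ends of the path at B3LYP-D3(BJ)/def2-SVP in the gas phase. With the geometries unchanged, a better level, ωB97M-V/def2-TZVP, gives this step a reaction energy of -82.9 kcal/mol.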